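Every atom keeps its partners in this step, and the start and the end carry the same drawing. I look at the molecule: `c1c(Sc2nc(Sc3ccccc3)[c:4]([cH:2]c2)[NH:5][C:7](=[O:1])[c:3]2[c:8](C)onc2-c2c(Cl)cccc2F)cccc1`

The origin of both geometries and energies is OrbMol v2, which is a neural network potential.

I begin at the centre of the drawing. C7 carries O1 and joins C3, a carbon of an isoxazole ring with a methyl group on C8. The ring carbon beside C3 holds a phenyl ring with fluorine and chlorine on its ortho positions. N5 carries H5 and C4, a carbon of a pyridine ring. The ring carbon beside C4 bears a phenylthio group, and another phenylthio group sits on the far side of the ring nitrogen. C2 stands on the other flank of C4 and carries only hydrogen.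

What happens here is a rotation about the bond from carbon to nitrogen of an N-aryl amide.

Now I list what the drawing leaves open. Which group ends up beside O1? Does N5 keep its shape on the way? Does the carbonyl bond change? Do the rings on either end stay still during the turn? How much energy does the turn cost, and do the ends lie level?

I take the sides first. H5 and C4 trade places: H5 is on the side of O1 in the first minimum, C4 in the second minimum. In the first minimum the torsion O1-C7-N5-H5 is about 5°, at the saddle point 71°, in the second minimum about -170°. The torsion angle O1-C7-N5-C4 reads -58° at the saddle point, against about -160° in the first minimum and about 0° in the second minimum. At the saddle point both groups on N5 lean toward O1, one on each face of the carbonyl plane.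

Then I read the bonds around the axis. C7-N5 runs from 1.38 Å through 1.44 Å in the transition state to 1.37 Å. In the first minimum C7-O1 is 1.22 Å, at the transition state 1.20 Å, in the second minimum 1.22 Å.

Next I look at N5 itself. The angle sum at N5 goes from 358° in the first minimum to about 340° at the transition state and to 360° in the second minimum.

After that I go out to the rings. The group joined through C3-C7 turns as well: the tilt about C3-C7, counted from flat, moves from about 40° through about 0° in the transition state to about 30°. A turn about N5-C4 comes with the motion: the tilt about N5-C4, counted from flat, moves from about 45° through about 25° at the transition state to about 20°.

OrbMol v2 aims to copy ωB97M-V with def2-TZVPD.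

I turn to the energies now.

Barriers start from the first minimum, in gas-phase electronic energy, unless noted.

The turn takes a climb of 13.2 kcal/mol in electronic energy to the saddle point, and it carries a free energy barrier of 12.5 kcal/mol at 298 K and one atmosphere (low modes after Grimme).

The path began from one initial conformer.

The end lies at 0.6 kcal/mol in electronic energy against the start, which counts as level. In free energy at 298 K, end minus start is 0.2 kcal/mol.

Just one of the two paths over the top was followed.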